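In `CC(C)(C)[C:9]1=[C:8](C)[CH2:5][O:1][C:4](=O)[CH2:3]1>>CC(C)(C)[C:9]([C:8](C)=[CH2:5])=[CH2:3].O=[C:4]=[O:1]`, the reactant carries a tert-butyl group on C9 and a methyl group on C8, the two carbons of its ring double bond, while the next ring positions, C3 and C5, are methylene carbons. The step drawn here, read from left to right, is a retro-hetero-Diels-Alder loss of carbon dioxide from a 3,6-dihydro-2-pyranone to a diene. The ring of `C[C:8]1=[C:9](C(C)(C)C)[CH2:3][C:4](=O)[O:1][CH2:5]1` holds six atoms, which run C9, C8, C5, O1, C4, C3 and back to C9. C3 stands between C9 and the carbonyl carbon C4, and C5 stands between C8 and the ring oxygen O1. C4 bears two oxygens, the ring oxygen O1 and a carbonyl oxygen outside the ring. No atom carries a formal charge on either side of the arrow. Two ring bonds break: C3-C4, which joins a methylene carbon to the carbonyl carbon, and C5-O1, which joins the other methylene carbon to the ring oxygen. These two bonds flank O1-C4, so the ring opens into two fragments: O1, C4 and the carbonyl oxygen on one side, and the carbon chain C3, C9, C8, C5 on the other. Within the chain, C3-C9 rises to a double bond, C8-C5 rises to a double bond, and C9-C8 drops to a single bond. In the other fragment, O1-C4 rises to a double bond. The new molecules are the diene `[CH2:5]=[C:8](C)[C:9](=[CH2:3])C(C)(C)C`, with methylene ends at C3 and C5, the tert-butyl group still on C9 and the methyl group still on C8, and `O=[C:4]=[O:1]`, in which C4 bears two double bonds to oxygen. C3 and C5 hold two hydrogens each on both sides of the arrow, and no bond to hydrogen changes. Gas phase, electronic energies, barriers from the reactant at its lowest located minimum; the geometries come from B3LYP-D3(BJ)/def2-SVP. Between B3LYP-D3(BJ)/def2-SVP and B3LYP-D3(BJ)/def2-TZVP this step's barrier moves by -2.9 kcal/mol: from 38.9 kcal/mol to 36.0 kcal/mol. The class's own record, 476 steps computed alike: a median move of -2.9 kcal/mol, eight of ten from -3.5 kcal/mol to -2.3 kcal/mol: this step lies inside that span. For a next step of this class computed alike: add the class's median to the barrier at B3LYP-D3(BJ)/def2-SVP and allow for 0.6 kcal/mol: so near the sum came to the barrier at B3LYP-D3(BJ)/def2-TZVP in eight of ten or more of these steps. For this step too the sum came within the allowance: 36.0 kcal/mol, 0.0 kcal/mol from its barrier at B3LYP-D3(BJ)/def2-TZVP.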